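A: Here is the structure. `[CH2:2]1[CH2:1][CH2:4][CH2:6][CH2:5][CH:7]1/[CH:3]=C/[C@H]([C@@H]1COC(N1C(=O)C1CCCC1)=O)O`

B: Start at the cyclopentane. It carries a carbonyl group, and that acyl group sits on the nitrogen of the oxazolidinone ring.

A: The ring carbon beside that nitrogen holds the carbinol carbon, and from there the alkene runs out to C3, which is bonded to C7.

B: C7 belongs to the cyclohexane ring, and the path round it reads C7-C5-C6-C4-C1-C2. What moves?

A: The step is a cyclohexane ring passing out of its chair.

B: The chair is the one in which C3 on C7 is axial. The path starts from this chair, which need not be the lower one.

A: Behind both energies and geometries stands a neural network potential, OrbMol v2.

B: The forecaster began from the parent cyclohexane, with its climb to a half-chair-like barrier and its twist-boat lying above the chair. The start looked like the poorer chair, with C3 in gauche contact with the axial hydrogens on C1 and C6, though a flat alkenyl group seemed to cost less there than a methyl group, as it could turn its vinylic hydrogen edge toward the ring. In the twist-boat the chain could take a roughly pseudo-equatorial site, and the forecaster judged that the end state lost most of that penalty and sat below the parent value by about that amount. The barrier was thought to fall by less, as only part of the relief had arrived at the saddle point, where eclipsing in the flattened segment dominated and C7 might add a little torsional cost. The oxazolidinone, its acyl group and the cyclopentane lay far off, past the alkene and the carbinol carbon, and were dismissed as conformational noise.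

A: From the chair the ring passes to a boat-like form. The total pucker of the ring reads 0.57 Å in the transition structure, against 0.56 Å in the chair and 0.76 Å in the boat-like form.

B: Counting starts at the first minimum, in gas-phase electronic energy.

A: The path has a barrier of 11.1 kcal/mol.

B: The path was traced from a single initial conformer.

A: The step ends 6.6 kcal/mol above its start. The profile also gives 4.5 kcal/mol for the reverse step.

B: The potential was built to copy ωB97M-V with def2-TZVPD.

A: And the forecast?

B: The forecast of 9.8 kcal/mol for the barrier turned out 1.3 kcal/mol too low. For the end minus the start the guess came to 4.5 kcal/mol, 2.1 kcal/mol too low.

A: This is the first leg of a ring inversion; the way on to the other chair was not computed.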